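Let us write the step on the board and look at what sits on the reacting atoms: `COC(=O)[N:1]=[N+:9]=[N-:3].C[C:8](C=O)=[CH2:7]>>COC(=O)[N:1]1[N:9]=[N:3][C@:8](C)(C=O)[CH2:7]1`. The azide is a chain of three nitrogens, N1, N9 and N3. N1 carries the ester group, and N3, at the other end, carries no group at all. On the alkene, C8 bears a methyl group and an aldehyde group, while C7 is a bare methylene end. Two bonds must form, N1-C7 and N3-C8, and they close a ring of five atoms: N1, N9, N3, C8 and C7. C7-C8 drops to a single bond, and N1-N9 drops to a single bond.

The step drawn here, read from left to right, is a 1,3-dipolar cycloaddition of an azide to an alkene.

From the structures one would expect the ester group to pull electron density from N1, so the azide should be fairly electron-poor. The aldehyde group should make the alkene electron-poor as well, and the forecaster reasoned that the pairing would be somewhat mismatched. The barrier should therefore not be especially low. Forming a quaternary carbon at C8 should add a further cost on the way up. The forecaster expected a clearly downhill reaction, because two pi bonds should become two new single bonds. That gain should be tempered by the closing ring and by the new quaternary carbon.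

Time to put energies on the board. The level is ωB97M-V/def2-TZVP//B3LYP-D3(BJ)/def2-SVP in the gas phase, the energies are given in electronic energy and a barrier is counted from the separated molecules, unless something else is named. The calculation arrives at a barrier of 21.6 kcal/mol at ωB97M-V/def2-TZVP//B3LYP-D3(BJ)/def2-SVP in the gas phase, in electronic energy, above the separated molecules. On the height of that climb, the blind forecast of 23.0 kcal/mol for the barrier in electronic energy above the separated molecules at ωB97M-V/def2-TZVP//B3LYP-D3(BJ)/def2-SVP in the gas phase proved 1.4 kcal/mol too high, which counts as a hit.

Now we keep the structures and change only the method. Level after level on the same structures (the saddle point and the minima on both sides, from B3LYP-D3(BJ)/def2-SVP), the barrier in electronic energy above the separated molecules in the gas phase reads 14.0 kcal/mol at B3LYP-D3(BJ)/def2-SVP, 13.5 kcal/mol at B3LYP-D3(BJ)/6-31G(d), 18.4 kcal/mol at PBE0-D3(BJ)/def2-TZVP, 23.3 kcal/mol at ωB97X-D/def2-TZVP and 21.6 kcal/mol at ωB97M-V/def2-TZVP. We can set each of these against the level that made the geometries. From B3LYP-D3(BJ)/def2-SVP to B3LYP-D3(BJ)/6-31G(d)//B3LYP-D3(BJ)/def2-SVP the barrier, counted from the separated molecules, moves by 0.5 kcal/mol: the two values count as about the same; both barriers are in electronic energy in the gas phase. Next, from B3LYP-D3(BJ)/def2-SVP to PBE0-D3(BJ)/def2-TZVP//B3LYP-D3(BJ)/def2-SVP the barrier, counted from the separated molecules, rises by 4.4 kcal/mol; both barriers are in electronic energy in the gas phase. Then from B3LYP-D3(BJ)/def2-SVP to ωB97X-D/def2-TZVP//B3LYP-D3(BJ)/def2-SVP the barrier, counted from the separated molecules, rises by 9.3 kcal/mol; both barriers are in electronic energy in the gas phase.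

Last, we wrap the molecules in a continuum: two solvents, each in two models. The barrier, counted from the separated molecules, moves by 1.0 kcal/mol on the way from the gas phase into a conductor-like polarizable continuum model of acetonitrile, at B3LYP-D3(BJ)/def2-SVP, in electronic energy: the two values count as about the same. Next, the barrier, counted from the separated molecules, moves by 0.7 kcal/mol on the way from the gas phase into the SMD (solvation model based on density) continuum model of acetonitrile, at B3LYP-D3(BJ)/def2-SVP, in electronic energy: the two values count as about the same. Then the barrier, counted from the separated molecules, moves by 0.6 kcal/mol on the way from the gas phase into a conductor-like polarizable continuum model of toluene, at B3LYP-D3(BJ)/def2-SVP, in electronic energy: the two values count as about the same. Finally, the barrier, counted from the separated molecules, falls by 1.1 kcal/mol on the way from the gas phase into the SMD (solvation model based on density) continuum model of toluene, at B3LYP-D3(BJ)/def2-SVP, in electronic energy.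

That leaves the question of where the step leads. The step ends with a reaction energy of -22.1 kcal/mol at ωB97M-V/def2-TZVP//B3LYP-D3(BJ)/def2-SVP in the gas phase, in electronic energy, between the minima at the two ends of the path. The geometry's own level gives a reaction energy of -17.1 kcal/mol at B3LYP-D3(BJ)/def2-SVP in the gas phase, in electronic energy, between the minima at the two ends of the path. We also have a reaction energy of -27.0 kcal/mol at ωB97M-V/def2-TZVP//B3LYP-D3(BJ)/def2-SVP in the gas phase, in electronic energy, between the separate, relaxed molecules of the two sides. The blind forecast of -28.0 kcal/mol for the reaction energy in electronic energy between the separate, relaxed molecules of the two sides at ωB97M-V/def2-TZVP//B3LYP-D3(BJ)/def2-SVP in the gas phase proved 1.0 kcal/mol too low, which counts as a hit.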